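What do the drawn structures alone say? The reactant is `C/C=C(/N)N(C)C(N)N`, with labels `C/[CH:1]=[C:7](/N)[N:2](C)[CH:8](N)[NH2:3]`. C1 is an alkene carbon that bears a methyl group, and it is double-bonded to C7. C7 carries an amino group and the nitrogen N2, which has a methyl group of its own. N2 is also bonded to C8, a carbon with three nitrogens on it: N2, an unlabelled amino group and N3. H3 sits on N3.

The products are `[H]/[N:3]=[CH:8]/N` and `C[CH2:1]/[C:7](N)=[N:2]\C`. Setting the two sides next to each other, C1-H3 forms, while N3-H3 breaks and C8-N2 breaks. C8-N3 rises to a double bond, N2-C7 rises to a double bond, and C7-C1 drops to a single bond. The reacting atoms C1, C7, N2, C8, N3 and H3 form a ring of six at the transition state.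

What would one expect without a computer? The forecaster reasoned that the two nitrogens on C7 make C1 basic. It reasoned that C8 should bear the loss of N2 well, since two nitrogens remain on it. Both features were expected to bring the barrier down. Against that, the forecaster judged an amine hydrogen a poor acid and expected the cyclic arrangement to cost N2 some conjugation with the alkene. The forecaster argued that H3 would turn acidic only once the cleavage of C8-N2 had put iminium character on C8 and N3. It therefore expected C8-N2 to be strongly stretched at the saddle point and N3-H3 only a little lengthened.

The saddle point and the energies are the RGD1 data set's: electronic energies at B3LYP-D3/TZVP in the gas phase, each side as the set optimised it, each molecule on its own. The set assigned the saddle point to this reaction with a trained classifier and reports no path followed from it at a DFT level. Bond orders (Wiberg, IAO basis) and IAO charges are ours, at B3LYP-D3(BJ)/def2-SVP on the set's geometries.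

How long are the three forming and breaking bonds? The optimised saddle point has lengths of 1.85 Å for C1-H3 and 1.10 Å for N3-H3 and 2.53 Å for C8-N2 at the transition state. For the carbon-nitrogen bond, the forecast of 2.10 Å for C8-N2 was 0.43 Å too short. The forecast of 1.15 Å for N3-H3 was 0.05 Å too long, which counts as a hit.

Lengths of different kinds of bond are hard to set against each other, so how far has each come in bond order? Here C8-N2 has made 82% of its change in bond order, and N3-H3 has made 23% of its change in bond order. For the new bond to carbon, C1-H3 has made 18% of its change in bond order. On the two breaking bonds: the blind forecast that C8-N2 would be further along than N3-H3 at the transition state holds: at the transition state, C8-N2 is further along than N3-H3. Over all three, the three forming and breaking bonds have made 41% of their change in bond order on average at the transition state, and the saddle point is central.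

How high is the climb? The calculation finds a barrier of 29.7 kcal/mol above the reactant. As to that height, the blind forecast of 30.0 kcal/mol for the barrier was 0.3 kcal/mol too high, which counts as a hit. How do the two sides compare? Between them stands a -2.8 kcal/mol reaction energy. The way back has a 32.5 kcal/mol reverse barrier above the separate products.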